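On seeing the two structures, the forecaster thought of a ring closure in which both ends of the azide would bond to both ends of the alkene in a single event. The structures allow that reading. In `N#CC[N:7]=[N+:1]=[N-:6]` the nitrogen N7 carries the cyanomethyl group, N1 is the central nitrogen with the formal positive charge, and N6 is the terminal nitrogen with the formal negative charge. In `COC[C:5](C)=[CH2:3]` the carbon C3 is a methylene end, while C5 carries a methyl group and a methoxymethyl group. To fix the names, partner A is `N#CC[N:7]=[N+:1]=[N-:6]`, which bears N1, N6 and N7, and partner B is `[CH2:3]=[C:5](C)COC`, which bears C3 and C5. The product `COC[C@@:5]1(C)[CH2:3][N:7](CC#N)[N:1]=[N:6]1` is a ring of five atoms in which N7-C3 forms and N6-C5 forms.

What did the forecaster make of the substituents? It reasoned that the cyanomethyl group would pull electron density away from the azide, and that the azide would therefore act as the acceptor. The forecaster argued that the methyl and methoxymethyl groups on C5 would push electron density toward C3. Bonding at C3 was therefore expected to come along sooner, while C5 was expected to offer less electron density for its new bond. From this the forecaster concluded that N7-C3 would be the shorter of the two forming bonds at the saddle point, and that N6-C5 would be the longer.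

Where on the path would the saddle point lie? The forecaster judged that neither new bond would be near its final length. It pictured a ring still open, and it expected a geometry roughly midway between the two ends of the path.

How high would the climb be? The forecaster expected a barrier of the kind that an azide and an alkene without special activation should show. It thought that building the quaternary centre at C5 would add to the cost, and that the electronic pairing of the two partners would take some of it back. It assumed that the complex of the two partners would lie only slightly below the separated molecules.

Now to the calculation, beginning with the geometry. The optimised saddle point, where the reacting atoms form a ring of five atoms, has a single imaginary frequency of 382i cm-1, and the path runs in one stage. The bond at the methylene end comes out with an N7-C3 distance of 2.19 Å at the transition state. The forecast of 2.10 Å for N7-C3 was 0.09 Å too short, which counts as a hit.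

The other new bond ties the terminal nitrogen to the substituted carbon. Here the saddle point shows an N6-C5 distance of 2.18 Å. On this second length, the forecast of 2.30 Å for N6-C5 was 0.12 Å too long, which counts as a hit.

How far have the bonds come at that point? A convention is needed for this: by bond order is meant the Wiberg bond order in the IAO basis, by charge the IAO charge, at B3LYP-D3(BJ)/def2-SVP. By that count, N7-C3 stands at 32% of its change in bond order at the transition state, and N6-C5 stands at 33% of its change in bond order. As to the place of the saddle point on the path, the blind forecast that the transition state would be central does not hold: this is an early transition state.

What does it cost to bring the partners into this shape? For the energies a convention applies as well: what follows is electronic energy at ωB97M-V/def2-TZVP on geometries from B3LYP-D3(BJ)/def2-SVP in the gas phase wherever nothing else is named, with each barrier counted from the complex of the two partners. In the split of the barrier into its parts, the 21.3 kcal/mol of electronic energy to distort partner A, the 7.3 kcal/mol of electronic energy to distort partner B and the electronic interaction energy of -16.1 kcal/mol between them add up to the barrier of 12.5 kcal/mol in electronic energy above the separated molecules at B3LYP-D3(BJ)/def2-SVP in the gas phase.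

There remains the height of the climb from the complex. The calculation finds a 22.7 kcal/mol barrier in electronic energy above the complex of the two partners at ωB97M-V/def2-TZVP//B3LYP-D3(BJ)/def2-SVP in the gas phase. The blind forecast of 21.0 kcal/mol for the barrier in electronic energy above the complex of the two partners at ωB97M-V/def2-TZVP//B3LYP-D3(BJ)/def2-SVP in the gas phase was 1.7 kcal/mol too low, which counts as a hit.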